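Student: When a paper quotes the barrier for this cycloaddition, what does that number depend on?

Start with the bonds. In `CC(=O)[C:3]#[N+:8][O-:7].c1cncc([C:4]#[CH:5])c1>>CC(=O)[c:3]1[n:8][o:7][cH:5][c:4]1-c1cccnc1` the partners are `CC(=O)[C:3]#[N+:8][O-:7]` and `[CH:5]#[C:4]c1cccnc1`. C3 carries the acetyl group and is triply bonded to N8, which bears the formal positive charge; O7 on N8 bears the negative one. C4 is the alkyne carbon attached to the pyridine ring, and C5 is the terminal carbon with its hydrogen. C3-C4 forms and O7-C5 forms. The C3-N8 triple bond is drawn as a ring bond in `CC(=O)[c:3]1[n:8][o:7][cH:5][c:4]1-c1cccnc1`, and so is the C4-C5 triple bond. At the saddle point the reacting atoms C3, C4, C5, O7 and N8 make up a ring of five atoms.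

The saddle point and the minima on both sides were optimised at B3LYP-D3(BJ)/def2-SVP, and every other level is a single point on those structures. What is open, then? How high is the climb at the geometry's own level? What share of it belongs to the dispersion term? What does a different level give on the same structures, for the climb and for the reaction energy?

A convention comes before any value: energies are given in electronic energy at B3LYP-D3(BJ)/def2-SVP in the gas phase, unless something else is named, and a barrier is counted from the separated molecules. For the approach of the two molecules the calculation finds a barrier in electronic energy above the separated molecules at B3LYP-D3(BJ)/def2-SVP in the gas phase that comes to 10.6 kcal/mol. The ring closure comes with a -81.5 kcal/mol reaction energy in electronic energy between the separate, relaxed molecules of the two sides at B3LYP-D3(BJ)/def2-SVP in the gas phase.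

Now turn to the second level, a single point on the same structures. It returns a barrier in electronic energy above the separated molecules at B3LYP/def2-SVP//B3LYP-D3(BJ)/def2-SVP in the gas phase that comes to 18.0 kcal/mol. On the same comparison, at B3LYP-D3(BJ)/def2-SVP, in electronic energy, the D3(BJ) dispersion term lowers the barrier, counted from the separated molecules, by 7.4 kcal/mol. For the ring closure the second level has a -74.4 kcal/mol reaction energy in electronic energy between the separate, relaxed molecules of the two sides at B3LYP/def2-SVP//B3LYP-D3(BJ)/def2-SVP in the gas phase.

Next comes the third level. Here the single points yield a barrier in electronic energy above the separated molecules at ωB97X-D/6-311+G(d,p)//B3LYP-D3(BJ)/def2-SVP in the gas phase that comes to 16.0 kcal/mol, alongside a -82.5 kcal/mol reaction energy in electronic energy between the separate, relaxed molecules of the two sides at ωB97X-D/6-311+G(d,p)//B3LYP-D3(BJ)/def2-SVP in the gas phase. Against the geometry's own level, going from B3LYP-D3(BJ)/def2-SVP to ωB97X-D/6-311+G(d,p)//B3LYP-D3(BJ)/def2-SVP, in electronic energy in the gas phase, raises the barrier, counted from the separated molecules, by 5.4 kcal/mol.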